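The cyclopropyl member: `FC(F)(F)[C:8]1=[C:4](C(F)(F)F)[C@:7]2(C3CC3)O[C@H:3]1[CH:9]=[CH:1]2>>FC(F)(F)[c:8]1[c:4](C(F)(F)F)[c:7](C2CC2)o[cH:3]1.[CH:1]#[CH:9]`. The 3-fluorophenyl member: `Fc1cccc([C@:7]23O[C@H:3]([CH:9]=[CH:1]2)[C:8](C(F)(F)F)=[C:4]3C(F)(F)F)c1>>Fc1cccc(-[c:7]2o[cH:3][c:8](C(F)(F)F)[c:4]2C(F)(F)F)c1.[CH:1]#[CH:9]`. The two reactions drawn here belong to one class: read from left to right, each is a retro-Diels-Alder loss of an alkyne from a 7-oxanorbornadiene to a furan.

Same in both: the bicyclic core and the bonds that change. Each reactant has two bridgehead carbons, C7 and C3, joined by three bridges. One bridge is a lone ring oxygen. The second is C4 and C8, drawn with a double bond between them, each carrying a trifluoromethyl group; C4 is attached to C7 and C8 to C3. The third is C1 and C9, also drawn with a double bond between them, each carrying one hydrogen; C1 is attached to C7 and C9 to C3. Two bonds break, C7-C1 and C3-C9, and no bond forms between atoms that were apart. In the Kekulé drawing of the furan, C4-C8 drops to a single bond, and C7-C4 and C8-C3 each rise to a double bond. The products are a furan and acetylene. The furan ring has five atoms. Its oxygen is the old bridge oxygen, still bonded to C7 and C3. C1 and C9 make up the acetylene, drawn with a triple bond.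

The one change is the group on C7. The cyclopropyl member has a three-membered carbon ring there, attached through one ring carbon. The 3-fluorophenyl member has a benzene ring there, with its fluorine meta to the attachment point. This group stands directly on a reacting atom, the bridgehead at one end of the breaking C7-C1 bond, and it remains on C7 in the furan. The other bridgehead, C3, carries a hydrogen in both members.

All barriers here come from one level, B3LYP-D3(BJ)/def2-SVP, in the gas phase; the geometries come from B3LYP-D3(BJ)/def2-SVP for both kinds of energy, the harmonic frequencies from the same level; gaps of 1.0 kcal/mol or less are left uncalled; both members' barriers are counted from the reactant at its lowest located minimum; 298.15 K and 1 atm, ideal gas, are the conditions of the free energies. In electronic energy the calculation gives 35.4 kcal/mol for the cyclopropyl member and 34.0 kcal/mol for the 3-fluorophenyl member; between the two lies a gap of 1.4 kcal/mol, the 3-fluorophenyl member being the lower. In free energy one finds a barrier of 31.7 kcal/mol for the cyclopropyl member and of 31.3 kcal/mol for the 3-fluorophenyl member: the two lie 0.4 kcal/mol apart, too close to call. The change from electronic energy to free energy moves the cyclopropyl member's barrier by -3.7 kcal/mol and the 3-fluorophenyl member's by -2.7 kcal/mol; with its sign, as the 3-fluorophenyl member's barrier less the cyclopropyl member's, the gap reads -1.4 kcal/mol and then -0.4 kcal/mol: a move of 1.0 kcal/mol. Over 202 counted pairs, made of 157 reactions of this class, a gap moves by 0.2 kcal/mol in the median where a barrier moves by 3.7 kcal/mol (sizes alone), and by 0.5 kcal/mol or less in eight pairs of ten; among the 95 pairs with a called gap in electronic energy the order is the same in free energy for 82, the other way round for none and too close to call for 13; this pair is one of those counted. As for a further pair of this class, the gap in free energy is estimated as the gap in electronic energy, plus or minus 0.5 kcal/mol in eight cases of ten; a barrier by itself moves by 3.7 kcal/mol in the median, at least twice as far as a gap (0.2 kcal/mol); none of these numbers says how accurate the harmonic treatment is. This pair's gap moves by 1.0 kcal/mol, beyond the allowance of 0.5 kcal/mol; and the order that is called in electronic energy cannot be called in free energy.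

How often such an estimate holds was counted on some computed cases of the class; for further cases it may hold less often.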